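`C[C:1]1(C)[CH:4]=[CH:3][C:2](c2c(F)c(F)c(F)c(F)c2F)=[CH:7][S:9]1`

Two methyl groups sit on C1 and a pentafluorophenyl group sits on C2 in `C[C:1]1(C)[CH:4]=[CH:3][C:2](c2c(F)c(F)c(F)c(F)c2F)=[CH:7][S:9]1>>C[C:1](C)=[CH:4]/[CH:3]=[C:2](/c1c(F)c(F)c(F)c(F)c1F)[CH:7]=[S:9]`. C1 is the saturated carbon of the reactant and carries no hydrogen; its ring neighbours are S9 and C4. The pentafluorophenyl group has fluorine on all five of its free ring positions and is attached through its remaining carbon to C2, whose ring neighbours are C3 and C7. C3, C4 and C7 each carry one hydrogen, and C7 is the carbon joined to S9 on the side away from C1. The reactant is a six-membered ring of one sulfur atom and five carbon atoms, with two carbon-carbon double bonds in the ring. One bond breaks: S9-C1, the link between sulfur and the saturated carbon, and the ring opens. No bond forms between atoms that were apart in the reactant. The double bonds shift along the chain of atoms: C1-C4 rises to a double bond, C4-C3 drops to a single bond, C3-C2 rises to a double bond, C2-C7 drops to a single bond, and S9-C7 rises to a double bond. The product is an open chain in which S9 is a terminal sulfur bonded to C7 alone. The numbers of 37 reactions of our own computing, each, as drawn, a six-electron ring opening of a 2H-thiopyran, in which the bond from sulfur to the saturated ring carbon breaks, to an open-chain thiocarbonyl compound with a cis middle double bond, stand together on a card (a summary in numbers, counted over reactions of one class) of this reaction's class; they all start from 2,2-dimethyl-2H-thiopyran, a 2,2-dimethyl-2H-thiopyran with one further group at position 3, 4, 5 or 6, or a 2H-thiopyran whose only group stands at position 6. All energies here are electronic, at ωB97M-V/def2-TZVP//B3LYP-D3(BJ)/def2-SVP in the gas phase, and a barrier is measured from the minimum at the reactant end of the path. 31.6 kcal/mol is the card's median barrier, and 30.2 kcal/mol to 32.4 kcal/mol holds eight of ten of its barriers. For a member left out, the estimate by the others' median lies 1.2 kcal/mol from its calculated barrier on the mean; it comes within two kcal/mol for 89% of the members. This reaction's own estimate, made without it, is 31.5 kcal/mol. For this reaction the calculation gives a barrier of 31.6 kcal/mol. Among the card's barriers this one lies inside the span that holds eight of ten. By 0.1 kcal/mol the estimate is too low: a miss smaller than the card's mean error, 1.2 kcal/mol. At the saddle point, for S9-C1 eight of ten of the card's reactions have 2.61 Å to 2.70 Å, the card estimates 2.65 Å, and the calculation gives 2.68 Å.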